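In `O=C1O[CH2:9][CH2:3][NH:4]1>>O=C(O[CH3:9])[NH+:4]=[CH-:3]`, C9 is a methylene carbon bonded to the ring oxygen, and C3 is a methylene carbon bonded to N4, which bears one hydrogen and the carbonyl carbon. What changes in this step is this: a carbon-hydrogen bond forms, a carbon-carbon bond breaks, a carbon-hydrogen bond breaks and a carbon-nitrogen single bond becomes a double bond; the class of this step holds steps that start from one molecule, taken from two public data sets and computed anew, that share one pattern of such changes with it. For the class it counts which bonds change and which of them share an atom, nothing else in the molecule; no member has more than 10 non-hydrogen atoms. The reactant is a cyclic carbamate: its five-membered ring holds the carbonyl carbon between the ring oxygen and N4, and C3-C9 is the only carbon-carbon bond of that ring. H3 is one of the two hydrogens on C3, and C9 also bears two hydrogens. C3-H3 breaks, and H3 ends up on C9 in the new bond C9-H3. C3-C9 breaks, so the ring opens, and N4-C3 rises to a double bond. At the saddle point C3, C9 and H3 form a ring of three atoms, with N4 outside it. The product is an open chain in which C9 is a methyl group on the carbamate oxygen, C3 is a terminal carbon bearing one hydrogen and a formal negative charge, and N4 bears a formal positive charge. The two barriers told here count from the minimum at the reactant end of the path; in this class one molecule passes through the saddle point; all at B3LYP-D3(BJ)/def2-SVP in the gas phase, the geometries and harmonic frequencies too. The energy that vibrations keep at absolute zero, the zero-point energy, differs between starting point and saddle point: that difference is added to the electronic barrier. This step's barrier goes from 91.2 kcal/mol in electronic energy to 86.6 kcal/mol with zero-point energy: by -4.6 kcal/mol. 89 of this class's steps give a median correction of -5.0 kcal/mol; their middle four fifths span -5.6 kcal/mol to -4.2 kcal/mol; the step told here lies inside that range. On a further step of the class take 5.0 kcal/mol off the electronic barrier and keep a margin of 0.8 kcal/mol: that held in at least four of five counted steps. Applied here the rule yields 86.2 kcal/mol, the calculation 86.6 kcal/mol; that leaves 0.4 kcal/mol, which is inside the margin.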